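Start from the drawing: `C[C@@:9]12C[C@@H](C(F)(F)C(F)(F)F)[C@@H:1]([N:6]=[N:2]1)[N:5]=[N:7]2>>C[C:9]1=[N:2][N:6]=[CH:1][C@H](C(F)(F)C(F)(F)F)C1.[N:5]#[N:7]`. C9 carries a methyl group and C1 carries one hydrogen. The carbon next to C1 carries the pentafluoroethyl group, and a methylene joins that carbon to C9. What has to break? C9-N7 and N5-C1 break, and N5 and N7 leave as dinitrogen. What has to change in the ring that stays? C9-N2 rises to a double bond, C1-N6 rises to a double bond, and N6-N2 drops to a single bond. The product ring has six atoms. The step drawn here, read from left to right, is a retro-Diels-Alder loss of dinitrogen from the bicyclic adduct of an azine and an alkene.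

What could be claimed before any calculation? The forecaster judged that neither substituent should shift the barrier much from that of the bare cage. The forecaster reasoned that a very stable triple bond would form and that the product ring would gain conjugation. It thought that dinitrogen would be a poor partner for the reverse reaction. It therefore expected the step to run downhill.

What must be fixed before a figure means anything? Any figure needs its terms: the level is ωB97M-V/def2-TZVP//B3LYP-D3(BJ)/def2-SVP in the gas phase and the energies are given in electronic energy, unless something else is named; a barrier is counted from the reactant at its lowest located minimum. How high is the pass? The calculation gives a 12.3 kcal/mol barrier in electronic energy above the reactant at its lowest located minimum at ωB97M-V/def2-TZVP//B3LYP-D3(BJ)/def2-SVP in the gas phase. For that climb, the blind forecast of 14.0 kcal/mol for the barrier in electronic energy above the reactant at its lowest located minimum at ωB97M-V/def2-TZVP//B3LYP-D3(BJ)/def2-SVP in the gas phase came out 1.7 kcal/mol too high, which counts as a hit.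

Does the figure stay put once the vibrations count? With zero-point energy the step shows a 10.4 kcal/mol barrier in electronic energy with zero-point energy above the reactant at its lowest located minimum at ωB97M-V/def2-TZVP//B3LYP-D3(BJ)/def2-SVP in the gas phase. And heat? In enthalpy the step has a 10.7 kcal/mol barrier in enthalpy above the reactant at its lowest located minimum at ωB97M-V/def2-TZVP//B3LYP-D3(BJ)/def2-SVP in the gas phase. And free energy? The harmonic treatment comes to a 10.0 kcal/mol barrier in free energy (harmonic, 1 atm) above the reactant at its lowest located minimum at ωB97M-V/def2-TZVP//B3LYP-D3(BJ)/def2-SVP in the gas phase.

Can soft vibrations be trusted as harmonic? The treatment of low modes after Grimme gives each vibration an entropy between that of a harmonic oscillator and that of a free rotor, the softer the vibration the closer to the rotor, while zero-point energy and enthalpy stay harmonic. That treatment yields a 10.1 kcal/mol barrier in free energy (low modes after Grimme, 1 atm) above the reactant at its lowest located minimum at ωB97M-V/def2-TZVP//B3LYP-D3(BJ)/def2-SVP in the gas phase. Does the standard state change the answer? Harmonic modes give a 10.0 kcal/mol barrier in free energy (harmonic, 1 M) above the reactant at its lowest located minimum at ωB97M-V/def2-TZVP//B3LYP-D3(BJ)/def2-SVP in the gas phase. The Grimme treatment gives a 10.1 kcal/mol barrier in free energy (low modes after Grimme, 1 M) above the reactant at its lowest located minimum at ωB97M-V/def2-TZVP//B3LYP-D3(BJ)/def2-SVP in the gas phase.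

What if the count starts at the end of the path itself? That start yields a 12.3 kcal/mol barrier in electronic energy above the minimum at the reactant end of the path at ωB97M-V/def2-TZVP//B3LYP-D3(BJ)/def2-SVP in the gas phase.

Where does the step lead? The step has a reaction energy of -38.9 kcal/mol in electronic energy between the minima at the two ends of the path at ωB97M-V/def2-TZVP//B3LYP-D3(BJ)/def2-SVP in the gas phase. The same path also carries a reaction energy of -36.8 kcal/mol in electronic energy between the minima at the two ends of the path at B3LYP-D3(BJ)/def2-SVP in the gas phase. The separated molecules show a reaction energy of -37.0 kcal/mol in electronic energy between the separate, relaxed molecules of the two sides at ωB97M-V/def2-TZVP//B3LYP-D3(BJ)/def2-SVP in the gas phase. The blind forecast of -50.0 kcal/mol for the reaction energy in electronic energy between the separate, relaxed molecules of the two sides at ωB97M-V/def2-TZVP//B3LYP-D3(BJ)/def2-SVP in the gas phase came out 13.0 kcal/mol too low.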